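In `N#C[c:7]1[cH:3][cH:4]o[cH:8]1.C=C[CH:9]=[O:1]>>C=C[C@H:9]1[C@@H:8]2O[C@@H:4]([CH:3]=[C:7]2C#N)[O:1]1`, the cyano group sits on C7, next to the reacting carbon C8, and a vinyl group sits on the reacting carbon C9. As drawn, from left to right, this step is a hetero-Diels-Alder reaction of a diene with a heterodienophile. The diene `N#C[c:7]1[cH:3][cH:4]o[cH:8]1` is a furan with the cyano group as its one substituent: its reacting carbons, C4 and C8, are the two bonded to the ring oxygen, each bears a hydrogen, and C3, next to C4, bears a hydrogen too. The heterodienophile `C=C[CH:9]=[O:1]` is acrolein, an aldehyde whose carbonyl group supplies both remaining reacting atoms: C9, which also bears a hydrogen, and O1. Two bonds form between the molecules: C8-C9 joins a ring carbon to the carbonyl carbon, and C4-O1 joins the other ring carbon to the carbonyl oxygen. Within the furan ring, C7-C3 rises to a double bond, and C8-C7 and C3-C4 each drop to a single bond. C9-O1 drops to a single bond as well. In the product `C=C[C@@H:9]1[O:1][C@@H:4]2[CH:3]=[C:7](C#N)[C@H:8]1O2`, a new bridge of C9 and O1 spans C8 and C4 of the former furan: C4 now bears two oxygen atoms, and C8 bears C9 beside the ring oxygen. One level throughout, B3LYP-D3(BJ)/def2-SVP, geometries and harmonic frequencies included; 298.15 K, ideal gases at 1 atm each; in this class two molecules meet at the saddle point; each barrier is taken from the separated molecules. From electronic to Gibbs free energy a barrier adds three changes: zero-point energy, thermal enthalpy, and entropy times minus the temperature. For this step the calculation gives 26.5 kcal/mol in electronic energy and 40.9 kcal/mol in free energy: its correction is +14.4 kcal/mol. Taken alone the entropy term amounts to +13.7 kcal/mol; joining two freely moving molecules into one unit at the saddle point trades translation and rotation for vibration. Four in five of 630 counted steps of the class show a correction from +14.2 kcal/mol to +15.9 kcal/mol, median +15.1 kcal/mol; this step's correction lies inside that range. Adding 15.1 kcal/mol to the electronic barrier of each of these steps gave the one in free energy to within 0.9 kcal/mol in at least four cases in five: the margin to keep. Here: 41.6 kcal/mol by the sum, 40.9 kcal/mol by the calculation: 0.7 kcal/mol apart, inside the margin.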